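The forecaster saw the two drawn molecules, the product, the bonds that change and the level of the calculation; it saw no energy, no length and no bond order. The reaction is `Cl[c:5]1o[cH:6][cH:4][cH:3]1.C/[CH:2]=[CH:8]\C#N>>C[C@@H:2]1[C@H:6]2O[C@:5](Cl)([CH:3]=[CH:4]2)[C@@H:8]1C#N`. Partner A is `Cl[c:5]1[cH:3][cH:4][cH:6]o1`, which bears C3, C4, C5 and C6, and partner B is `C/[CH:2]=[CH:8]\C#N`, which bears C2 and C8. Partner A is a five-membered ring with one oxygen atom, and its chlorine atom stands on C5, next to that oxygen; C6 is the other carbon next to the oxygen and bears a hydrogen. In partner B the cyano group stands on C8 and the methyl group on C2. Two bonds form, C5-C8 and C6-C2. Inside partner A, C5-C3 drops to a single bond, C4-C6 drops to a single bond, and C3-C4 rises to a double bond. In partner B, C8-C2 drops to a single bond. The reacting atoms make up a ring of six atoms at the transition state, in the endo arrangement, and the oxygen atom ends as a bridge between C5 and C6 in the product `C[C@@H]1[C@@H]2C=C[C@@](Cl)(O2)[C@@H]1C#N`.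

From these structures the forecaster reasoned toward a barrier. It reasoned that the ring of partner A would have to give up its cyclic stabilisation on the way to the saddle point. The forecaster thought that the chlorine atom on C5 would weaken the nucleophilic character of partner A further, so it expected a barrier on the high side for a cycloaddition of this kind. On the two new bonds, the forecaster mistakenly argued that the cyano group should make C8 the better acceptor end of partner B; that end is in fact the far carbon, C2. It reasoned, also mistakenly, that the lone pair of the neighbouring oxygen should make C5 the more nucleophilic end of partner A; that oxygen is bonded to both C5 and C6 and does not single out C5. The forecaster judged that the chlorine atom and the quaternary centre at C5 would tend to lengthen C5-C8, but it expected the supposed electronic factor to prevail. The methyl group on C2 was thought to resist the closing of C6-C2. The forecaster concluded that C5-C8 should be the shorter of the two forming bonds at the saddle point. As to the place of the saddle point on the path, the forecaster reasoned that the forming bonds would already be appreciably shortened from contact distance, and it guessed a central transition state.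

The geometry comes before the energies. The optimised saddle point, with a single imaginary frequency of 544i cm-1, has C5-C8 measuring 2.28 Å at the transition state. On this bond, the forecast of 2.15 Å for C5-C8 is 0.13 Å shorter than the calculated value and counts as a hit. The other new bond appears as C6-C2 measuring 1.98 Å. The forecast of 2.35 Å for C6-C2 is 0.37 Å longer than the calculated value. The guess that C5-C8 would be the shorter of the two forming bonds does not hold. At the far end of the path the calculation finds C5-C8 measuring 1.58 Å at the product end of the path and C6-C2 measuring 1.57 Å.

How far the bonds have come is read from bond orders: by bond order is meant the Wiberg bond order in the IAO basis, by charge the IAO charge, at B3LYP-D3(BJ)/def2-SVP. C5-C8 has made 35% of its change in bond order at the transition state, and C6-C2 has made 54% of its change in bond order. On average the two forming bonds stand at 45% of their change in bond order. Concerning the place of the saddle point, the blind forecast that the transition state would be central holds: the saddle point is central. Along the path the bonds change in one stage.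

The energies need a convention: barriers are counted from the separated molecules; unless something else is named they are given in electronic energy, in the gas phase, at PBE0-D3(BJ)/def2-TZVP//B3LYP-D3(BJ)/def2-SVP. Bringing each partner into its shape at the saddle point costs energy, and the electronic distortion energy of partner B at B3LYP-D3(BJ)/def2-SVP in the gas phase, 14.9 kcal/mol, is smaller than that of partner A, 21.9 kcal/mol. Against this stands an electronic interaction energy of -19.9 kcal/mol between the two distorted partners at the transition state at B3LYP-D3(BJ)/def2-SVP in the gas phase. The product side is reached with a reaction energy of -14.1 kcal/mol in electronic energy between the separate, relaxed molecules of the two sides at PBE0-D3(BJ)/def2-TZVP//B3LYP-D3(BJ)/def2-SVP in the gas phase. The geometry level itself yields a barrier in electronic energy above the separated molecules at B3LYP-D3(BJ)/def2-SVP in the gas phase that comes to 16.8 kcal/mol. With the triple-zeta energies the climb is a barrier in electronic energy above the separated molecules at PBE0-D3(BJ)/def2-TZVP//B3LYP-D3(BJ)/def2-SVP in the gas phase that comes to 16.3 kcal/mol. For this height, the blind forecast of 22.0 kcal/mol for the barrier in electronic energy above the separated molecules at PBE0-D3(BJ)/def2-TZVP//B3LYP-D3(BJ)/def2-SVP in the gas phase lies 5.7 kcal/mol over the calculated value.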